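In the diene `[CH2:9]=[CH:7][C:4](=[CH2:2])Br` the bromine sits on the inner carbon C4, next to the methylene end C2, while the other methylene end C9 hangs on the unsubstituted C7. In the alkene `CO/[CH:3]=[CH:5]/[N+](=O)[O-]` the methoxy group stands on C3 and the nitro group on C5, on opposite sides of the double bond. As drawn, C9-C5 forms and C2-C3 forms, so a ring of six carbons closes in the product `CO[C@H:3]1[CH2:2][C:4](Br)=[CH:7][CH2:9][C@@H:5]1[N+](=O)[O-]`. C7-C4 rises to a double bond that still carries the bromine, while C9-C7, C4-C2 and C3-C5 drop from double to single bonds. The reacting atoms make a ring of six at the transition state, which is endo.

The forecaster reasoned that the nitro group should speed the addition, while the methoxy group at the other end would push electron density back and offset part of that help. The forecaster thought that bromine would change the reactivity of the diene very little. A disubstituted push-pull alkene was therefore expected to react with more effort than a bare nitroalkene would. For the reaction energy the forecaster argued that trading two pi bonds for two sigma bonds should release much energy, and that the adjacent substituents and the lost conjugation of the nitroalkene would trim this.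

The convention comes before any energy: the level is ωB97M-V/def2-TZVP//B3LYP-D3(BJ)/def2-SVP in the gas phase and the energies are given in electronic energy, unless something else is named; a barrier is counted from the separated molecules. For the climb to the saddle point the calculation finds a barrier in electronic energy above the separated molecules at ωB97M-V/def2-TZVP//B3LYP-D3(BJ)/def2-SVP in the gas phase that comes to 23.0 kcal/mol. The blind forecast of 21.0 kcal/mol for the barrier in electronic energy above the separated molecules at ωB97M-V/def2-TZVP//B3LYP-D3(BJ)/def2-SVP in the gas phase was 2.0 kcal/mol too low, which counts as a hit. On the way from reactants to the ring, the blind forecast of -35.0 kcal/mol for the reaction energy in electronic energy between the separate, relaxed molecules of the two sides at ωB97M-V/def2-TZVP//B3LYP-D3(BJ)/def2-SVP in the gas phase was 11.1 kcal/mol too high.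

The same saddle point carries other numbers once the kind of energy changes. With the vibrational ground level included, going from electronic energy to electronic energy with zero-point energy at B3LYP-D3(BJ)/def2-SVP in the gas phase raises the barrier, counted from the separated molecules, by 1.4 kcal/mol. Next, going from electronic energy to enthalpy at B3LYP-D3(BJ)/def2-SVP in the gas phase moves the barrier, counted from the separated molecules, by 0.7 kcal/mol, which counts as about the same. The free energy of activation is the difference in free energy between the saddle point and the starting molecules, with thermal and entropic terms counted at a stated temperature and standard state. In the harmonic treatment the calculation has a barrier in free energy (harmonic, 1 atm) above the separated molecules at ωB97M-V/def2-TZVP//B3LYP-D3(BJ)/def2-SVP in the gas phase that comes to 38.2 kcal/mol. Treating the low modes differently leads to a barrier in free energy (low modes after Grimme, 1 atm) above the separated molecules at ωB97M-V/def2-TZVP//B3LYP-D3(BJ)/def2-SVP in the gas phase that comes to 38.7 kcal/mol. A change of standard state leaves a barrier in free energy (low modes after Grimme, 1 M) above the separated molecules at ωB97M-V/def2-TZVP//B3LYP-D3(BJ)/def2-SVP in the gas phase that comes to 36.8 kcal/mol.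

The level of theory is the next setting: keeping the structures of the saddle point and of the minima on both sides as B3LYP-D3(BJ)/def2-SVP gave them, the barrier in electronic energy above the separated molecules in the gas phase is 16.1 kcal/mol at B3LYP-D3(BJ)/def2-SVP, 26.3 kcal/mol at B3LYP/6-31G(d), 14.3 kcal/mol at PBE0-D3(BJ)/def2-SVP, 18.0 kcal/mol at PBE0-D3(BJ)/def2-TZVP and 23.0 kcal/mol at ωB97M-V/def2-TZVP. Against the geometry's own level, going from B3LYP-D3(BJ)/def2-SVP to B3LYP/6-31G(d)//B3LYP-D3(BJ)/def2-SVP, in electronic energy in the gas phase, raises the barrier, counted from the separated molecules, by 10.2 kcal/mol. The medium comes last: going from the gas phase to the SMD (solvation model based on density) continuum model of toluene at B3LYP-D3(BJ)/def2-SVP, in electronic energy, moves the barrier, counted from the separated molecules, by 0.0 kcal/mol, which counts as about the same. For the polar solvent, going from the gas phase to the SMD (solvation model based on density) continuum model of acetonitrile at B3LYP-D3(BJ)/def2-SVP, in electronic energy, lowers the barrier, counted from the separated molecules, by 1.1 kcal/mol.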